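Bonds to make in `COC(=O)C[N+:1](=[CH2:9])[O-:3].C1[CH:5]=[CH:2]1>>COC(=O)C[N:1]1[CH2:9][C@@H:5]2C[C@@H:2]2[O:3]1`: C9-C5 and O3-C2 form, while C9-N1 and C5-C2 each drop to a single bond. As drawn, from left to right, this step is a 1,3-dipolar cycloaddition of a nitrone to an alkene.

Nothing gets cut outright, so every heavy atom of both molecules ends up in the product. Now, who is who. The nitrone is `COC(=O)C[N+:1](=[CH2:9])[O-:3]`: N1 carries the formal plus charge and has three neighbours, namely C9 through the double bond, O3 through a single bond, and a methylene carbon that leads on to a methyl ester group. O3 carries the formal minus charge, and C9 is a bare methylene end with two hydrogens. So the ester group stands on the nitrogen side, one carbon away from N1, and touches neither C9 nor O3.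

The alkene is `C1[CH:5]=[CH:2]1`, cyclopropene: C5 and C2 are the two ring carbons joined by the double bond, each with one hydrogen and no substituent, and the third ring carbon is an unlabelled methylene linking them. As drawn, C5 and C2 are equivalent, so either pairing of ends gives the same connectivity. Note for the saddle point: there the reacting atoms N1, C9, C5, C2 and O3 form a ring of five, and the shape is exo.

New in the product `COC(=O)C[N:1]1[CH2:9][C@@H:5]2C[C@@H:2]2[O:3]1`: a five-membered ring of N1, C9, C5, C2 and O3, fused at C5-C2 to the three-membered ring from the alkene. N1 and O3 now bear no formal charge, and C5 and C2 are drawn as stereocentres.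

Electronic energies in the gas phase, barriers from the complex of the two partners; both levels on geometries from B3LYP-D3(BJ)/def2-SVP. At B3LYP-D3(BJ)/def2-SVP the saddle point lies 1.7 kcal/mol below the separated molecules and above the complex to which they first bind, 6.7 kcal/mol below them: the barriers here count from that complex. The depth of the complex is no sharp number here: in a double-zeta basis close partners borrow each other's basis functions, and that lowers both the complex and the transition state by a few kcal/mol against the separated molecules. Between B3LYP-D3(BJ)/def2-SVP and ωB97M-V/def2-TZVP this step's barrier moves by +2.5 kcal/mol: from 5.0 kcal/mol to 7.5 kcal/mol. Of its class 386 steps are computed alike: for them that move has a median of +2.8 kcal/mol, and eight of ten lie between +1.4 kcal/mol and +4.1 kcal/mol: this step lies inside that span. For a next step of this class computed alike: add the class's median to the barrier at B3LYP-D3(BJ)/def2-SVP and allow for 1.4 kcal/mol: in eight of ten or more of these steps the sum lay that near the barrier at ωB97M-V/def2-TZVP. For this step the sum is 7.8 kcal/mol and the barrier at ωB97M-V/def2-TZVP 7.5 kcal/mol: 0.3 kcal/mol apart, within the allowance; taken as it is, the barrier at B3LYP-D3(BJ)/def2-SVP misses that at ωB97M-V/def2-TZVP by 2.5 kcal/mol; this step is itself among the 386 steps counted.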